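How do I read this step from its structures, and what margin do I keep for a further step of its kind?

Start with the groups on the reacting atoms in the drawing: `FC(F)(F)[C:1]([CH:6]=[CH2:8])=[N+:7]=[N-:4]>>FC(F)(F)[C:1]1=[CH:6][CH2:8][N:4]=[N:7]1`. As drawn, from left to right, this step is a 1,5-electrocyclisation of a vinyldiazo compound to a 3H-pyrazole.

On the left stands the open-chain vinyldiazo compound `[CH2:8]=[CH:6][C:1](=[N+:7]=[N-:4])C(F)(F)F`. Its C1 carries the trifluoromethyl group, the vinyl group and the diazo unit. In that unit, N7 bears the formal plus charge and the terminal N4 the formal minus charge. In the vinyl group, C6 carries one hydrogen and C8 is a methylene end. On the right stands the cyclic product `FC(F)(F)[C:1]1=[CH:6][CH2:8][N:4]=[N:7]1`, with a five-membered ring of C1, C6, C8, N4 and N7. The new bond is C8-N4, which closes that ring. C6-C1 rises to a double bond, and C8-C6 drops to a single bond. The carbon-nitrogen double bond of the diazo unit is a single bond on the right, and both formal charges are gone.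

Reaction energies are differences between the reactant and the product, each at its lowest located minimum; the geometries come from B3LYP-D3(BJ)/def2-SVP and stay the same at both levels; the energies are electronic, in the gas phase. For this step the calculation gives a reaction energy of -5.9 kcal/mol at B3LYP-D3(BJ)/def2-SVP and of -13.5 kcal/mol at ωB97M-V/def2-TZVP; the shift is -7.6 kcal/mol. In this class, with 97 steps counted, the shift has a median of -6.7 kcal/mol, eight of ten from -7.8 kcal/mol to -5.7 kcal/mol; this step, one of those counted, lies inside that span. For a further step in this class, the class's rule gives its reaction energy at ωB97M-V/def2-TZVP as the one at B3LYP-D3(BJ)/def2-SVP less 6.7 kcal/mol; the margin is 1.1 kcal/mol, as far as that span reaches from the median; it is the shift's spread that the margin measures: how near either level comes to the true value is another matter. On this step: -5.9 kcal/mol less 6.7 kcal/mol gives -12.6 kcal/mol; the calculation at ωB97M-V/def2-TZVP has -13.5 kcal/mol, 0.9 kcal/mol away, inside the margin.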